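`CC(C)[C:4]#[N+:7][O-:8].C[C:2](F)=[CH2:1]>>CC(C)[C:4]1=[N:7][O:8][CH2:1][C@:2]1(C)F`

`CC(C)[C:4]#[N+:7][O-:8].C[C:2](Br)=[CH2:1]>>CC(C)[C:4]1=[N:7][O:8][CH2:1][C@@:2]1(C)Br`

Read from left to right, both reactions drawn here are of one class: each is a 1,3-dipolar cycloaddition of a nitrile oxide to an alkene.

The single change between the two structures is the halogen on C2: the fluoro member carries fluorine there, and the bromo member carries bromine. The nitrile oxide is the same in both, with an isopropyl group on C4, a carbon triply bonded to N7. N7 carries the formal positive charge and O8 the formal negative one. The alkene in each member is a substituted propene: C1 is a bare methylene end, double-bonded to C2, and C2 holds a methyl group and the halogen. In both members two bonds form, C4-C2 and O8-C1. No bond is drawn as breaking. C2-C1 drops to a single bond, and C4-N7 drops to a double bond. The changed group sits directly on a reacting atom: C2 takes on the new bond to C4 and keeps its fluorine or bromine. Each product is a ring of five atoms, running C4, N7, O8, C1, C2, with the isopropyl group on C4. In that ring C2 bears four different groups: C4, C1, the methyl group and the halogen.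

The zero of both barriers is the separated molecules; at 1.0 kcal/mol or less a gap counts as too close to call; all barriers here are electronic energies in the gas phase; no structure is optimised anew for either level: the geometries are those of B3LYP-D3(BJ)/def2-SVP.

At B3LYP-D3(BJ)/def2-SVP the calculation gives 14.2 kcal/mol for the fluoro member and 11.3 kcal/mol for the bromo member: the bromo member has the lower barrier, by 2.9 kcal/mol.

At ωB97M-V/def2-TZVP one finds a barrier of 19.1 kcal/mol for the fluoro member and of 16.1 kcal/mol for the bromo member: the bromo member has the lower barrier, by 3.0 kcal/mol.

The barriers move by +4.9 kcal/mol for the fluoro member and by +4.8 kcal/mol for the bromo member between B3LYP-D3(BJ)/def2-SVP and ωB97M-V/def2-TZVP; the gap between the two, counted as the bromo member's barrier less the fluoro member's, changes from -2.9 kcal/mol to -3.0 kcal/mol, by 0.1 kcal/mol.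

Taking the counted pairs of the class together, 781 pairs of 884 reactions, by size, the median move is 4.8 kcal/mol for a barrier and 0.3 kcal/mol for a gap, and eight gaps of ten move by 0.6 kcal/mol or less; among the 445 pairs with a called gap at B3LYP-D3(BJ)/def2-SVP the order is the same at ωB97M-V/def2-TZVP for 409, the other way round for none and too close to call for 36; this pair is among those counted.

As for a further pair of this class, carry the gap over from B3LYP-D3(BJ)/def2-SVP to ωB97M-V/def2-TZVP unchanged and allow 0.6 kcal/mol, which covers eight cases of ten; against a gap's 0.3 kcal/mol, a barrier's own median move is 4.8 kcal/mol: twice as much or more; these numbers leave aside how near either level comes to the truth.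

Worked on this pair: a move of 0.1 kcal/mol, within the allowance of 0.6 kcal/mol; the pair's order holds: the bromo member has the lower barrier at B3LYP-D3(BJ)/def2-SVP and at ωB97M-V/def2-TZVP.

How often such an estimate holds was counted on some computed cases of the class; for further cases it may hold less often.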